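Student: What has to happen to the bonds in `C[C:9]#[N+:4][O-:7].CSC1=CC(=O)[CH:2]=[CH:8]C1=O>>CSC1=CC(=O)[C@@H:2]2[C:9](C)=[N:4][O:7][C@@H:8]2C1=O`, and how high is the barrier?

Tutor: Start with the bonds. C9-C2 forms and O7-C8 forms, so two new bonds have to be made, and the drawing shows no bond that breaks outright. Two drawn bonds also change: C9-N4 is triple on the left and double on the right, and C2-C8 drops to a single bond. The step drawn here, read from left to right, is a 1,3-dipolar cycloaddition of a nitrile oxide to an alkene. Partner A is `C[C:9]#[N+:4][O-:7]`, which bears N4, O7 and C9, and partner B is `CSC1=CC(=O)[CH:2]=[CH:8]C1=O`, which bears C2 and C8.

Now look at the neighbours. In partner A, C9 carries a methyl group and is joined to N4, which bears the formal positive charge, and N4 is joined to O7, which bears the formal negative charge. Partner B is a six-membered ring with two carbonyl groups and a methylthio group. C2 and C8 each bear one hydrogen, and each is bonded to a carbonyl carbon. The carbon with the methylthio group is the ring neighbour of the carbonyl carbon on C8. The product has a new five-membered ring, fused to the six-membered ring. That leaves some open questions: how long are the new bonds at the transition state, how far has each come, which partner gives electrons, and what does the bending cost?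

Take the geometry. The optimised saddle point has a single imaginary frequency of 404i cm-1. The reacting atoms form a ring of five atoms there. It has C9-C2 at 2.13 Å and O7-C8 at 2.26 Å at the transition state. The same pair shows a C9-C2 distance of 1.53 Å at the product end of the path and an O7-C8 distance of 1.45 Å.

How far has each bond come? Charges are IAO charges and bond orders are Wiberg bond orders in the IAO basis, at B3LYP-D3(BJ)/def2-SVP. On that footing, C9-C2 has covered 35% of the way to its product bond order at the transition state, and O7-C8 has covered 26% of the way to its product bond order. On average the two forming bonds stand at 30% of their change in bond order. The bonds already present stand at a C9-N4 bond order of 2.08, a C2-C8 bond order of 1.50 and an N4-O7 bond order of 1.40. Where does that put the saddle point between reactant and product? The saddle point is early, and the path runs in one stage.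

Which partner gives electrons? Partner A has given up 0.08 e of charge at the transition state, and partner B has taken up 0.08 e of charge at the transition state. The frontier orbitals speak to the same question: the gap from the HOMO of partner A to the LUMO of partner B at B3LYP-D3(BJ)/def2-SVP, 3.3 eV, is smaller than the gap from the HOMO of partner B to the LUMO of partner A at B3LYP-D3(BJ)/def2-SVP, 7.4 eV.

Now the cost of bending, and for that we need a convention: unless something else is named, barriers are counted from the separated molecules and given in free energy (harmonic, 1 M), in the gas phase, at ωB97M-V/def2-TZVP//B3LYP-D3(BJ)/def2-SVP. In the computed transition state, the electronic distortion energy of partner A at B3LYP-D3(BJ)/def2-SVP in the gas phase, 20.0 kcal/mol, is larger than that of partner B, 5.1 kcal/mol. The 20.0 kcal/mol of electronic energy to distort partner A, the 5.1 kcal/mol of electronic energy to distort partner B and the electronic interaction energy of -22.1 kcal/mol between them add up to the barrier of 3.0 kcal/mol in electronic energy above the separated molecules at B3LYP-D3(BJ)/def2-SVP in the gas phase.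

So how high is the barrier in free energy? The calculation gives a barrier that comes to 19.0 kcal/mol above the separated molecules, in free energy (harmonic, 1 M) at ωB97M-V/def2-TZVP//B3LYP-D3(BJ)/def2-SVP in the gas phase. And where does the step end? It ends at a reaction energy of -27.9 kcal/mol between the separate, relaxed molecules of the two sides, in free energy (harmonic, 1 M) at ωB97M-V/def2-TZVP//B3LYP-D3(BJ)/def2-SVP in the gas phase.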